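In `Br[C:9]([CH:1]=[CH2:7])=[CH2:2].CN(C)C(=O)C[CH:6]=[O:5]>>CN(C)C(=O)C[C@@H:6]1[CH2:2][C:9](Br)=[CH:1][CH2:7][O:5]1` two new bonds have to be made, C2-C6 and C7-O5. C2 is the methylene end of the double bond at C9, the carbon that bears the bromine, and C7 is the methylene end of the double bond to C1. C6 and O5 are the two atoms of the aldehyde group, and a methylene group links C6 to the dimethylamide group. In the same step C2-C9 drops to a single bond, C1-C7 drops to a single bond, C6-O5 drops to a single bond, and C9-C1 rises to a double bond. The drawn product holds a ring of six atoms, O5, C6, C2, C9, C1 and C7, with the bromine still on C9. The step drawn here, read from left to right, is a hetero-Diels-Alder reaction of a diene with a heterodienophile. The saddle point of this step and the minima on both sides were optimised at B3LYP-D3(BJ)/def2-SVP, and every other level in this paragraph is a single point on those geometries. At the saddle point the reacting atoms form a ring of six atoms, and its shape is endo. Two questions are open at this point. How high is the barrier at each level, and how far does each number lie from the value at the geometry's own level? What reaction energy goes with it? Throughout, energies are given in electronic energy at B3LYP-D3(BJ)/def2-SVP in the gas phase and a barrier is counted from the separated molecules, unless something else is named. The starting value is a barrier that comes to 18.1 kcal/mol in electronic energy above the separated molecules at B3LYP-D3(BJ)/def2-SVP in the gas phase. Beside it stands a -29.5 kcal/mol reaction energy in electronic energy between the separate, relaxed molecules of the two sides at B3LYP-D3(BJ)/def2-SVP in the gas phase. The next single point keeps the basis set and leaves the dispersion term out of the energy. The calculation there arrives at a barrier that comes to 26.3 kcal/mol in electronic energy above the separated molecules at B3LYP/def2-SVP//B3LYP-D3(BJ)/def2-SVP in the gas phase. The step then carries a -24.1 kcal/mol reaction energy in electronic energy between the separate, relaxed molecules of the two sides at B3LYP/def2-SVP//B3LYP-D3(BJ)/def2-SVP in the gas phase. At B3LYP-D3(BJ)/def2-SVP, in electronic energy, the D3(BJ) dispersion term lowers the barrier, counted from the separated molecules, by 8.2 kcal/mol. A second basis set comes in next, again with no dispersion term. On those geometries the calculation yields a barrier that comes to 25.6 kcal/mol in electronic energy above the separated molecules at B3LYP/6-31G(d)//B3LYP-D3(BJ)/def2-SVP in the gas phase. Paired with it is a -24.3 kcal/mol reaction energy in electronic energy between the separate, relaxed molecules of the two sides at B3LYP/6-31G(d)//B3LYP-D3(BJ)/def2-SVP in the gas phase. In electronic energy in the gas phase, the change from B3LYP-D3(BJ)/def2-SVP to B3LYP/6-31G(d)//B3LYP-D3(BJ)/def2-SVP raises the barrier, counted from the separated molecules, by 7.5 kcal/mol. The dispersion term returns next, on a third basis set. Here the computed value is a barrier that comes to 22.1 kcal/mol in electronic energy above the separated molecules at B3LYP-D3(BJ)/def2-TZVP//B3LYP-D3(BJ)/def2-SVP in the gas phase. With it comes a -22.6 kcal/mol reaction energy in electronic energy between the separate, relaxed molecules of the two sides at B3LYP-D3(BJ)/def2-TZVP//B3LYP-D3(BJ)/def2-SVP in the gas phase. In electronic energy in the gas phase, the change from B3LYP-D3(BJ)/def2-SVP to B3LYP-D3(BJ)/def2-TZVP//B3LYP-D3(BJ)/def2-SVP raises the barrier, counted from the separated molecules, by 4.0 kcal/mol. A different functional on that same basis set completes the series. On the same geometries it returns a barrier that comes to 18.9 kcal/mol in electronic energy above the separated molecules at PBE0-D3(BJ)/def2-TZVP//B3LYP-D3(BJ)/def2-SVP in the gas phase. Its partner is a -33.1 kcal/mol reaction energy in electronic energy between the separate, relaxed molecules of the two sides at PBE0-D3(BJ)/def2-TZVP//B3LYP-D3(BJ)/def2-SVP in the gas phase. In electronic energy in the gas phase, the change from B3LYP-D3(BJ)/def2-SVP to PBE0-D3(BJ)/def2-TZVP//B3LYP-D3(BJ)/def2-SVP moves the barrier, counted from the separated molecules, by 0.8 kcal/mol: the two values count as about the same.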